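The question is how high the barrier of this step is, how long the new bond is at the transition state, and where on the path that transition state lies: `CC(=O)c1ccc(-c2ccc[n:2][c:3]2[N:1]=[N+:9]=[N-:5])cc1>>CC(=O)c1ccc(-c2ccc[n:2]3[c:3]2[n:1][n:9][n:5]3)cc1`.

The forecaster thought that the lone pair on the pyridine nitrogen N2 would attack the terminal azide nitrogen N5. In the drawn reactant the azide chain N1, N9, N5 hangs on C3, and C3 is the ring carbon next to N2. The ring carbon on the other side of C3 bears a phenyl ring with an acetyl group para to the link. In the drawn product N2 is bonded to N5, and N2-N5 is the new bond. The product carries a new five-membered ring fused to the pyridine ring.

The step drawn here, read from left to right, is an azide-tetrazole ring closure.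

The forecaster expected the azide to need a turn that would bring N5 syn to N2. The forecaster argued that the remote acetyl group would raise the barrier slightly and would leave the character of the step unchanged. The forecaster reasoned that the lone pair on N2 would be well positioned and that the new ring of the product would help to hold the barrier down. The transition state should come when N2 and N5 had approached to a distance short of a full single bond yet past van der Waals contact. The forecaster judged that much of the bond formation and the azide bending would remain after that point. The forecaster concluded that the change from linear azide to ring would put the transition state centrally between reactant and product.

What remains is the calculation. Energies are given in electronic energy at ωB97M-V/def2-TZVP//B3LYP-D3(BJ)/def2-SVP in the gas phase, unless something else is named, and a barrier is counted from the reactant at its lowest located minimum. The located transition state has a single imaginary frequency of 267i cm-1. Along the path the bonds change in one stage.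

The height of the climb comes out as a 19.6 kcal/mol barrier in electronic energy above the reactant at its lowest located minimum at ωB97M-V/def2-TZVP//B3LYP-D3(BJ)/def2-SVP in the gas phase. The blind forecast of 15.0 kcal/mol for the barrier in electronic energy above the reactant at its lowest located minimum at ωB97M-V/def2-TZVP//B3LYP-D3(BJ)/def2-SVP in the gas phase lies 4.6 kcal/mol under the calculated value.

For the step as a whole, the calculation has a reaction energy in electronic energy between the separate, relaxed molecules of the two sides at ωB97M-V/def2-TZVP//B3LYP-D3(BJ)/def2-SVP in the gas phase that comes to -5.9 kcal/mol.

The length of the new bond is the next question, and the path ends with N2-N5 at 1.35 Å at the product end of the path. The optimised structure of the transition state has N2-N5 at 2.02 Å at the transition state. The forecast of 2.05 Å for N2-N5 is 0.03 Å longer than the calculated value and counts as a hit.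

That leaves the position of the transition state on the path. Charges are IAO charges and bond orders are Wiberg bond orders in the IAO basis, at B3LYP-D3(BJ)/def2-SVP. Of the two atoms joined by the new bond, N2 carries -0.31 e on N2 at the reactant end of the path and -0.19 e on N2 at the transition state. Its partner N5 carries -0.13 e on N5 at the reactant end of the path and -0.07 e on N5 at the transition state. The changing bonds show a bond order of 0.42 for N2-N5, a bond order of 1.16 for C3-N1 and a bond order of 2.12 for N9-N5. N2-N5 has covered 34% of the way to its product bond order. The blind forecast that the transition state would be central does not hold: this is an early transition state.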